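Chloro member: `C[C@H:4]1[C:3](=O)[CH:6]=[C:8]1Cl>>C/[CH:4]=[C:8](\Cl)[CH:6]=[C:3]=O`. 3-pyridyl member: `C[C@@H:4]1[C:3](=O)[CH:6]=[C:8]1c1cccnc1>>C/[CH:4]=[C:8](\c1cccnc1)[CH:6]=[C:3]=O`.

One class holds both reactions shown: taken from left to right as drawn, either one is an electrocyclic ring opening of a cyclobutenone to a vinylketene.

Start with what the chloro member and the 3-pyridyl member share. On the left-hand side of each stands a four-membered carbon ring holding a ketone carbonyl, one ring double bond and a ring carbon that bears a methyl group. On the right-hand side of each stands an open chain with the methyl group at one end and the ketene unit at the other. The bond changes are identical in the two reactions. C3-C4 breaks, which opens the ring. C3-C6 rises to a double bond, and C3 then holds double bonds to C6 and to its oxygen. C8-C4 rises to a double bond. C6-C8 drops to a single bond.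

One group is changed: a chlorine atom in the chloro member, a 3-pyridyl ring in the 3-pyridyl member. On the left-hand side it sits on C8, a ring atom whose bonds change, and C8 is bonded to C4, one end of the bond that breaks. On the right-hand side it is on C8 again, now the chain atom joined to both C4 and C6.

Reaction energies are ranked with their signs, the more negative being the lower, and not ranked at 1.0 kcal/mol or less apart; what is compared throughout is the electronic reaction energy at B3LYP-D3(BJ)/def2-SVP; both reaction energies are defined alike: the difference between the reactant and the product, each at its lowest located minimum, with the left-hand side subtracted; reactants and products keep their gas-phase structures, and the solvent model is applied to these in a single-point calculation.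

Taken in the gas phase, the reaction energy is -4.3 kcal/mol in the chloro member's case and 0.2 kcal/mol in the 3-pyridyl member's; the difference comes to 4.5 kcal/mol, and the lower value belongs to the chloro member.

For the reaction energy in a conductor-like polarizable continuum model of acetonitrile the calculation returns -2.9 kcal/mol for the chloro member and 2.7 kcal/mol for the 3-pyridyl member; the difference comes to 5.6 kcal/mol, and the lower value belongs to the chloro member.

The 3-pyridyl member's reaction energy less the chloro member's equals the energy of an exchange on paper, in which the 3-pyridyl member's reaction runs forwards and the chloro member's backwards.

Putting the conductor-like model of acetonitrile in place of the gas phase shifts the chloro member's reaction energy by +1.4 kcal/mol and the 3-pyridyl member's by +2.5 kcal/mol; with its sign, the difference is +4.5 kcal/mol before and +5.6 kcal/mol after the change, 1.1 kcal/mol apart.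

In this class, where 275 pairs of 256 reactions are counted, the median shift of a reaction energy is 1.8 kcal/mol in size, the median change of a difference 0.5 kcal/mol; eight in ten differences change by 1.0 kcal/mol or less; of 198 pairs with a lower member in the gas phase, that member is still the lower in the conductor-like model of acetonitrile in 184, the other one in none, and the call is too close in 14; this pair was itself counted.

Given a further pair from this class, carry the difference in the gas phase over unchanged; eight times out of ten the difference in the conductor-like model of acetonitrile lies within 1.0 kcal/mol of that; of the 198 ranked pairs the ranking survives in 184; for a single reaction energy the median shift is 1.8 kcal/mol, two times the difference's 0.5 kcal/mol or more; the counts compare one setting with the other and give no verdict on the continuum model.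

The rule, applied to this pair, misses by 1.1 kcal/mol, outside the 1.0 kcal/mol allowed; in the gas phase as in the conductor-like model of acetonitrile, the lower reaction energy belongs to the chloro member.

How often such an estimate holds was counted on some computed cases of the class; for further cases it may hold less often.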